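Which groups sit at the reacting atoms of `C[S@@:7]([C@@H:5](C#N)[CH3:3])=[O:4]>>N#C[CH:5]=[CH2:3].C[S:7][OH:4]`? C5 bears a cyano group and one hydrogen besides its bonds to S7 and C3. C3 is a methyl carbon, and H3 is one of its three hydrogens. S7 bears a methyl group and the oxygen O4.

The step drawn here, read from left to right, is a sulfoxide syn elimination.

What stands on each side? The left side is one molecule, the sulfoxide `[CH3:3][C@H:5](C#N)[S@:7](C)=[O:4]`, with stereocentres at C5 and S7. The right side has two molecules: acrylonitrile, `[CH2:3]=[CH:5]C#N`, and methanesulfenic acid, `C[S:7][OH:4]`, in which O4 is bonded to S7 and the former H3.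

Which bonds change? H3 passes from C3 to O4: H3-C3 breaks and H3-O4 forms. C5-S7 breaks as well. C3-C5 rises to a double bond, and S7-O4 drops to a single bond. At the transition state, C3, H3, O4, S7 and C5 form a ring of five atoms.

The two levels differ in how the energy is computed, not in the structures: the geometries are those of B3LYP-D3(BJ)/def2-SVP; reaction energies are differences between the separate, relaxed molecules of the two sides; the energies are electronic, in the gas phase.

For this step the calculation gives a reaction energy of 16.3 kcal/mol at M06-2X/def2-TZVP and of 17.8 kcal/mol at ωB97M-V/def2-TZVP; that is a shift of +1.5 kcal/mol.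

Over 87 counted steps of this class, the same change of level shifts the reaction energy by +1.9 kcal/mol in the median, by +1.5 kcal/mol to +2.3 kcal/mol in eight of ten; among those counted, this step lies at the lower end of that span.

For a further step in this class, add 1.9 kcal/mol to the value at M06-2X/def2-TZVP, and the result estimates that step's reaction energy at ωB97M-V/def2-TZVP, give or take 0.4 kcal/mol, as far as that span reaches from the median; it is the shift's spread that the margin measures: how near either level comes to the true value is another matter.

Worked on this step, 16.3 kcal/mol plus 1.9 kcal/mol makes 18.2 kcal/mol; the calculation at ωB97M-V/def2-TZVP has 17.8 kcal/mol; the two values lie 0.4 kcal/mol apart, inside the margin.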